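What happens to the atoms of this sulfinate, and how high is its barrier in two kinds of calculation?

Let us start from the groups at the reacting atoms in the drawing: `C[C:5](C)([C:2]#[CH:8])[O:1][S@:7](=O)c1ccc(C(F)(F)F)cc1>>C[C:5](C)=[C:2]=[CH:8][S:7](=O)(c1ccc(C(F)(F)F)cc1)=[O:1]`. The step drawn here, read from left to right, is a [2,3] rearrangement of a propargyl sulfinate to an allenyl sulfone.

In the reactant, C5 is a tertiary carbon: it carries two methyl groups, the alkyne carbon C2 and the oxygen O1. C2 is joined by a triple bond to C8, the terminal alkyne carbon, which bears one hydrogen. O1 links C5 to the sulfur S7. S7 carries a second oxygen, drawn with a double bond, and a phenyl ring with a trifluoromethyl group para to the sulfur; it is drawn as a stereocentre. C8 and S7 have no bond between them in the reactant: the chain from one to the other runs through C2, C5 and O1.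

Now the changes. C8-S7 forms, a new bond from the alkyne end to the sulfur, and C5-O1 breaks. At the saddle point the reacting atoms C2, C5, O1, S7 and C8 form a ring of five atoms. In the product, C2-C5 rises to a double bond and C8-C2 is drawn as a double bond, which makes an allene from C5 through C2 to C8. O1-S7 rises to a double bond, and S7 now bears two doubly bonded oxygens, the aryl ring and C8, with no stereo mark.

Both barriers are electronic energies in the gas phase, counted from the reactant at its lowest located minimum, on geometries from B3LYP-D3(BJ)/def2-SVP. 29.9 kcal/mol at B3LYP-D3(BJ)/def2-SVP, 23.4 kcal/mol at B3LYP-D3(BJ)/def2-TZVP: this step's barrier moves by -6.5 kcal/mol between the two. The moves of 85 steps computed alike in its class have the median -6.2 kcal/mol; the middle eight tenths reach from -7.2 kcal/mol to -5.6 kcal/mol: this step lies inside that span. On a next step computed alike the B3LYP-D3(BJ)/def2-SVP barrier and the class's median together estimate the barrier that B3LYP-D3(BJ)/def2-TZVP would give, allowance 1.0 kcal/mol: eight of ten or more of the counted steps lay inside. By themselves this step's two barriers differ by 6.5 kcal/mol; the sum with the median, 23.7 kcal/mol, is 0.3 kcal/mol off, within the allowance. This step belongs to the 85 steps counted.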